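What sits on the reacting atoms, and what has to be known about them? The reaction as drawn is `[CH2:5]=[N+:7]=[N-:1].CCS[CH:8]=[CH2:6]>>CCS[C@@H:8]1[N:1]=[N:7][CH2:5][CH2:6]1`. On the left, C5 is a methylene end bonded to N7, which bears the formal positive charge, and N1 at the far end bears the formal negative charge. In the alkene, C6 is a methylene end, while C8 carries one hydrogen and the sulfur of the ethylthio group. On the right, the two bonds C5-C6 and N1-C8 have formed. C5-N7 and C6-C8 each drop to a single bond. The product holds a ring of five atoms, C8, N1, N7, C5 and C6, with the ethylthio group still on C8. As drawn, from left to right, this step is a 1,3-dipolar cycloaddition of a diazo compound to an alkene.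

The saddle point and the minima on both sides were optimised at B3LYP-D3(BJ)/def2-SVP in the gas phase, and every other level here is a single point on those geometries. How high is the saddle point? And how much of that number belongs to the level at which it is read? Unless the sentence names something else, read every energy as electronic energy at B3LYP-D3(BJ)/def2-SVP in the gas phase and every barrier as measured from the separated molecules. The calculation starts the count with a barrier of 12.1 kcal/mol at B3LYP-D3(BJ)/def2-SVP in the gas phase, in electronic energy, above the separated molecules.

What remains once the dispersion term is struck and the basis set is kept? That calculation arrives at a barrier of 18.1 kcal/mol at B3LYP/def2-SVP//B3LYP-D3(BJ)/def2-SVP in the gas phase, in electronic energy, above the separated molecules. Now restore the dispersion term and change the basis set: what then? This step now stands at a barrier of 14.1 kcal/mol at B3LYP-D3(BJ)/def2-TZVP//B3LYP-D3(BJ)/def2-SVP in the gas phase, in electronic energy, above the separated molecules. One level remains to be asked, with another functional and another basis set. There the saddle point comes out with a barrier of 15.7 kcal/mol at ωB97X-D/6-311+G(d,p)//B3LYP-D3(BJ)/def2-SVP in the gas phase, in electronic energy, above the separated molecules.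

And the far end of the step, the product against the two starting molecules? The same four levels answer in the same order. The count begins with a reaction energy of -34.1 kcal/mol at B3LYP-D3(BJ)/def2-SVP in the gas phase, in electronic energy, between the separate, relaxed molecules of the two sides. Next stands a reaction energy of -28.6 kcal/mol at B3LYP/def2-SVP//B3LYP-D3(BJ)/def2-SVP in the gas phase, in electronic energy, between the separate, relaxed molecules of the two sides. Then comes a reaction energy of -29.8 kcal/mol at B3LYP-D3(BJ)/def2-TZVP//B3LYP-D3(BJ)/def2-SVP in the gas phase, in electronic energy, between the separate, relaxed molecules of the two sides. The last entry is a reaction energy of -39.0 kcal/mol at ωB97X-D/6-311+G(d,p)//B3LYP-D3(BJ)/def2-SVP in the gas phase, in electronic energy, between the separate, relaxed molecules of the two sides.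

A sceptic still wants the differences in the barrier spelled out, each against the level of the geometry, so how large is each one? The dispersion term comes first: at B3LYP-D3(BJ)/def2-SVP, in electronic energy, the D3(BJ) dispersion term lowers the barrier, counted from the separated molecules, by 6.0 kcal/mol. For the change of basis set, with B3LYP-D3(BJ)/def2-SVP as the reference, B3LYP-D3(BJ)/def2-TZVP//B3LYP-D3(BJ)/def2-SVP gives a barrier, counted from the separated molecules, that is 2.0 kcal/mol higher, in electronic energy in the gas phase. For the last level, with B3LYP-D3(BJ)/def2-SVP as the reference, ωB97X-D/6-311+G(d,p)//B3LYP-D3(BJ)/def2-SVP gives a barrier, counted from the separated molecules, that is 3.6 kcal/mol higher, in electronic energy in the gas phase.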